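`CC[c:7]1o[cH:5][cH:2][cH:3]1.COC(=O)[CH:8]=[O:9]>>CC[C@@:7]12O[C@@H:5]([CH:2]=[CH:3]1)[O:9][C@H:8]2C(=O)OC`

`CO[c:7]1o[cH:5][cH:2][cH:3]1.COC(=O)[CH:8]=[O:9]>>COC(=O)[C@@H:8]1[C@@:7]2(OC)O[C@H:5]([CH:2]=[CH:3]2)[O:9]1`

Each of the two reactions drawn here, read from left to right, is a hetero-Diels-Alder reaction of a diene with a heterodienophile.

Both the ethyl member and the methoxy member share one partner, methyl glyoxylate, whose aldehyde double bond C8-O9 has the ester group on C8. Both also share a furan ring: five ring atoms with one oxygen, flanked by C7 and C5, with C3 and C2 completing the ring. In each member two bonds form, C7-C8 and C5-O9, and no link between two atoms is lost. C8-O9 drops to a single bond, as do C7-C3 and C2-C5, and C3-C2 rises to a double bond. The one group that is changed stands on C7: an ethyl group, joined through carbon, in the ethyl member, and a methoxy group, joined through oxygen, in the methoxy member. It therefore sits directly on a reacting atom, the carbon that takes up the new bond to C8. C5, at the other end of the furan, carries a hydrogen in both members. Each product is a bridged bicycle of seven ring atoms. The furan oxygen links C7 and C5, one two-atom bridge is C3-C2 with its double bond, and the other is C8-O9. C7 keeps its ethyl or methoxy group, and C8 keeps its ester group.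

The barriers are given in electronic energy, all of them at B3LYP-D3(BJ)/def2-SVP; the zero of both barriers is the separated molecules; the energies in both media rest on the geometries optimised in the gas phase; at 1.0 kcal/mol or less a gap counts as too close to call.

In the gas phase, the ethyl member has a barrier of 14.1 kcal/mol and the methoxy member one of 13.9 kcal/mol, a gap of 0.2 kcal/mol: too close to call.

In a conductor-like polarizable continuum model of acetonitrile one finds a barrier of 13.1 kcal/mol for the ethyl member and of 14.5 kcal/mol for the methoxy member: the two lie 1.4 kcal/mol apart, and the ethyl member has the lower barrier.

The change from the gas phase to the conductor-like model of acetonitrile moves the ethyl member's barrier by -1.0 kcal/mol and the methoxy member's by +0.6 kcal/mol; with its sign, as the methoxy member's barrier less the ethyl member's, the gap reads -0.2 kcal/mol and then +1.4 kcal/mol: a move of 1.6 kcal/mol.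

With 501 pairs of 513 reactions of this class counted, by size, the median move is 0.9 kcal/mol for a barrier and 0.6 kcal/mol for a gap, and eight gaps of ten move by 1.3 kcal/mol or less; the order that is called in the gas phase, in 350 pairs, stands in the conductor-like model of acetonitrile in 322, is turned round in none and is too close to call in 28; this pair is among those counted.

If a further pair of this class is in question, the gap in the conductor-like model of acetonitrile is estimated as the gap in the gas phase, plus or minus 1.3 kcal/mol in eight cases of ten; the barriers themselves move somewhat further: 0.9 kcal/mol in the median against 0.6 kcal/mol, less than twice as far; these numbers leave aside how near the continuum model comes to the truth.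

The gap of this pair moves by 1.6 kcal/mol, which lies beyond the 1.3 kcal/mol that covers eight cases of ten; too close to call in the gas phase, the pair's order is called in the conductor-like model of acetonitrile: the ethyl member has the lower barrier.

How often such an estimate holds was counted on some computed cases of the class; for further cases it may hold less often.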